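Two bonds have to be made in `C[C:10](=[O:7])[C:2](CC#N)=[C:9]=[O:6].C[C:3](C(F)(F)F)=[O:1]>>C[C:10]1=[C:2](CC#N)[C:9](=[O:6])[O:1][C@@:3](C)(C(F)(F)F)[O:7]1`: O7-C3 and C9-O1. No bond is broken outright, and every atom of both partners ends up in the product. The remaining changes are changes of order: O7-C10 drops to a single bond, C2-C9 drops to a single bond, C3-O1 drops to a single bond, and C10-C2 rises to a double bond. The first partner is a ketene: C2 is doubly bonded to C9, and C9 is doubly bonded to O6, so C9 has two neighbours. C2 also bears the cyanomethyl group and an acetyl group, whose carbonyl consists of C10 and O7, with a methyl group on C10. Reading along the chain gives O7, C10, C2 and C9: two double bonds joined through C10-C2, with O7 and C9 at the ends. The second partner is a ketone: C3 bears a methyl group, a trifluoromethyl group and the doubly bonded O1, so C3 and O1 supply a unit of two atoms. The reaction as drawn pairs O7 with C3 and C9 with O1, and each new bond joins an oxygen to a carbon. Three double bonds go in; one double bond and two new single bonds come out. The product holds a six-membered ring that runs C10, C2, C9, O1, C3, O7 and back to C10. Its ring double bond lies between C10 and C2, which carry the methyl and cyanomethyl groups. C9 keeps O6 as a carbonyl oxygen outside the ring and now has three neighbours. C3 has four: O1, O7, the methyl group and the trifluoromethyl group. It is a stereocentre, drawn as one configuration. The cyano group and the trifluoromethyl group stand outside the ring, and none of their bonds changes.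

Each number in a solvent rests on single points at the gas-phase geometries, in electronic energy at B3LYP-D3(BJ)/def2-SVP, and is set against the gas phase; the barrier is counted from the complex of the two partners; up to 0.5 kcal/mol counts as about the same. The calculation gives the step a barrier of 9.2 kcal/mol in the gas phase. In acetonitrile the conductor-like model raises the barrier by 0.4 kcal/mol and SMD raises it by 0.3 kcal/mol: both count as about the same as in the gas phase. In toluene the conductor-like model raises the barrier by 0.3 kcal/mol and SMD raises it by 0.2 kcal/mol: both count as about the same as in the gas phase. Between the two solvents in the conductor-like model the barrier differs by 0.1 kcal/mol, which counts as about the same. Charges are IAO charges. The labelled atoms are O7, C10, C2, C9 and O6 of the ketene and C3 and O1 of the ketone as drawn; at them O7-C3 and C9-O1 form, C10-C2 rises to a double bond, and O7-C10, C2-C9 and C3-O1 each drop to a single bond. The labelled atoms bear about as much charge, whatever its sign, at the transition state as at the reactant end of the path. Take 100 steps computed alike whose labelled atoms bear about as much charge, signs aside, at the transition state: acetonitrile in the conductor-like model lowers the barrier in 46 of them, leaves it about the same in 36 and raises it in 18; this step is among the 36 with about the same barrier; in SMD acetonitrile leaves this step's barrier about the same.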